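Nothing here is taken on trust, so start with what the drawing itself says: `COC(=O)[N:4]=[N+:9]=[N-:7].N#Cc1cccc([C:5]#[CH:8])c1>>COC(=O)[n:4]1[n:9][n:7][cH:8][c:5]1-c1cccc(C#N)c1`. In `COC(=O)[N:4]=[N+:9]=[N-:7]` the ester group sits directly on N4, and the azide chain runs from N4 through N9 to N7, which carries no substituent. In `N#Cc1cccc([C:5]#[CH:8])c1` the benzene ring with its cyano group sits on C5, and C8 carries a hydrogen. As drawn, from left to right, this step is a 1,3-dipolar cycloaddition of an azide to an alkyne.

Two bonds form, N4-C5 and N7-C8. Read the labels closely: N7, the bare end of the azide, bonds to C8, the carbon with the hydrogen; N4, the end with the ester group, bonds to C5, the carbon with the benzene ring. The product `COC(=O)[n:4]1[n:9][n:7][cH:8][c:5]1-c1cccc(C#N)c1` contains a five-membered ring of three nitrogens and two carbons. N4 keeps the ester group and C5 keeps the benzene ring, so the two groups end up on neighbouring ring atoms. C8 stays with its hydrogen, and N9 stands between N4 and N7 in the ring. All of that is drawing; how the path runs from one side to the other is still open, and a sceptic wants it in numbers.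

Terms first: unless the sentence names something else, read every energy as electronic energy at B3LYP-D3(BJ)/def2-SVP in the gas phase and every barrier as measured from the complex of the two partners. The charges are IAO charges and the bond orders are of Wiberg's kind, in the IAO basis.

How far apart do N4 and C5 stand, and N7 and C8, some way up the energy profile? 25% into the stretch of the path in which the bonds change, the electronic energy at B3LYP-D3(BJ)/def2-SVP in the gas phase stands at 21.3 kcal/mol above the complex of the two partners; N4-C5 is 2.36 Å long (bond order 0.18), N7-C8 is 2.10 Å long (0.30). Where, then, does the transition state lie? The transition state comes at 30% of the stretch of the path in which the bonds change. And how high does it stand? The calculation gives a barrier of 21.7 kcal/mol in electronic energy above the complex of the two partners at B3LYP-D3(BJ)/def2-SVP in the gas phase. Beside it stands a barrier of 26.5 kcal/mol in electronic energy above the complex of the two partners at ωB97M-V/def2-TZVP//B3LYP-D3(BJ)/def2-SVP in the gas phase. How much of the change in the two forming bonds has happened by then? The two forming bonds have made 24% of their change in bond order at the transition state, on average: by that measure (under 40% early, over 60% late) it is early; where it lies on the way, in per cent of the stretch, is another measure.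

Do N4-C5 and N7-C8 change together, or does one wait for the other? Along the path N4-C5 lags behind N7-C8. By what point of the stretch has each of them gone midway? N7-C8 has made half of its change by 45% of the stretch of the path in which the bonds change, and N4-C5 has made half of its change by 62% of that stretch. Along the path the bonds change in one stage.

Check N4-C5 and N7-C8 again, this time past the top of the profile: 99% into the stretch of the path in which the bonds change, the electronic energy at B3LYP-D3(BJ)/def2-SVP in the gas phase stands at 36.5 kcal/mol below the complex of the two partners; N4-C5 is 1.51 Å long (bond order 1.09), N7-C8 is 1.38 Å long (1.27). The path goes on beyond the point at 99% of that stretch: the energy there is still 17.8 kcal/mol above the minimum at the product end of the path. The whole step comes out with a -54.3 kcal/mol reaction energy in electronic energy between the minima at the two ends of the path at B3LYP-D3(BJ)/def2-SVP in the gas phase.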